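The bonds to make and break can be read off the labels of this reaction: `[H]/N=[C:9](C(=O)O)\[C:8]([C-:7]=[NH2+:3])=[N:6]\[H]>>[H]/N=[C:9](/C(=O)O)[C:7](=[C:8]=[NH:6])[NH2:3]`. The steps of one class all share one pattern of changing bonds between the same elements; in this step a carbon-carbon bond forms, a carbon-carbon bond breaks, a carbon-carbon single bond becomes a double bond and a carbon-nitrogen double bond becomes a single bond; the members are steps that start from one molecule, taken from a public data set and computed anew. The class takes in which changing bonds share an atom and leaves out all else in a structure; in size the members go up to 10 non-hydrogen atoms.

C9-C7 has to be made and C9-C8 has to be broken, which hands C9 from C8 over to its neighbour C7. The reactant is an open chain running from the carboxylic acid group through C9 and C8 to C7. C9 carries that acid group and a double bond to an imine nitrogen with one hydrogen. C8 stands in the middle of the chain and carries N6, also an imine nitrogen with one hydrogen, on a double bond. C7 stands at the end of the chain with a formal negative charge and no hydrogen, double-bonded to N3, which bears two hydrogens and a formal positive charge. At the saddle point C7, C8 and C9 form a ring of three atoms, and N3 and N6 lie outside it. C7-N3 drops to a single bond and C7-C8 rises to a double bond. In the product C7 holds C9, an amino group at N3 and the double bond to C8, while C8 bears two double bonds, one to C7 and one to N6, in a ketenimine with no formal charges.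

Geometries from B3LYP-D3(BJ)/def2-SVP; on them electronic energies in the gas phase, barriers from the minimum at the reactant end of the path. From M06-2X/def2-TZVP to ωB97M-V/def2-TZVP this step's barrier goes from 26.3 kcal/mol to 29.2 kcal/mol: by +2.9 kcal/mol. Over 137 steps of the class, computed alike, that change has a median of +2.1 kcal/mol; its middle eight tenths run from +1.2 kcal/mol to +2.8 kcal/mol: this step lies over the upper end of that span. To estimate the barrier at ωB97M-V/def2-TZVP of a next step computed alike, take its barrier at M06-2X/def2-TZVP, add the median of the class and keep 0.9 kcal/mol as allowance; eight of ten or more of the counted steps lay inside. This step's own two misses: 2.9 kcal/mol with nothing added, 0.8 kcal/mol with the median added (28.4 kcal/mol against 29.2 kcal/mol); the second is within the allowance; that allowance is the span's longer side from the median: a step can lie beyond the end nearer the median and within the allowance. This step is itself among the 137 steps counted.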